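`C/[N+:1]([CH2-:7])=[CH:3]/C#N.CC[C:6]#[CH:8]`

Let us start with what is on the board. In both reactions the partner of the alkyne is the same molecule, `[CH2-:7]/[N+:1](C)=[CH:3]\C#N`: N1 sits in the middle with a methyl group on it, C3 on one side carries a cyano group and a hydrogen, and C7 on the other is a bare methylene end. Across from it stands a terminal alkyne, with a hydrogen on C8 and our variable group on C6. Two bonds must form, C3-C6 and C7-C8, and each alkyne carbon gains one of them. The group we change sits directly on a reacting atom. In the ethyl member, `[CH:8]#[C:6]CC`, it is an ethyl group; in the cyano member, `C#CC#N`, it is a cyano group.

The forecaster reasoned that a cyano group on the triple bond would pull down the empty orbital of the alkyne and shrink the orbital gap to the dipole. It thought an ethyl group would raise that orbital and widen the gap. The forecaster expected the cyano member to have the lower barrier, and it guessed a definite figure for the separation between the two members.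

Barriers are counted from the separated molecules; unless something else is named they are given in electronic energy, in the gas phase, at ωB97M-V/def2-TZVP//B3LYP-D3(BJ)/def2-SVP. Now the order of the two members. The blind forecast that the cyano member would have the lower barrier holds: the barrier in electronic energy above the separated molecules at ωB97M-V/def2-TZVP//B3LYP-D3(BJ)/def2-SVP in the gas phase for the cyano member, 0.2 kcal/mol, is lower than that for the ethyl member, 3.9 kcal/mol. The blind forecast of 7.0 kcal/mol for the gap by which the cyano member would lie below the other, both barriers taken in electronic energy above the separated molecules at ωB97M-V/def2-TZVP//B3LYP-D3(BJ)/def2-SVP in the gas phase, came out 3.3 kcal/mol too large. Going from the cyano group to the ethyl group on C6, the barrier in electronic energy above the separated molecules at ωB97M-V/def2-TZVP//B3LYP-D3(BJ)/def2-SVP in the gas phase of the ethyl member lies 3.7 kcal/mol above that of the cyano member.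

Next we walk up to each transition state and take the bonds one at a time. Bond orders are Wiberg bond orders in the IAO basis, at B3LYP-D3(BJ)/def2-SVP. Our opening question is C3-C6, the bond made at the carbon that holds the changed group. C3-C6 at the transition state of the cyano member, 2.70 Å, is longer than that bond at the transition state of the ethyl member, 2.57 Å. As for how far that bond has come, the share of its change in bond order that C3-C6 has made at the transition state of the cyano member, 12%, is smaller than that at the transition state of the ethyl member, 19%. Now the other new bond, C7-C8, made at the carbon that holds the hydrogen. The share of its change in bond order that C7-C8 has made at the transition state of the cyano member, 23%, and that at the transition state of the ethyl member, 27%, are about the same.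

Each member can also be read on its own, with its two distances side by side. C3-C6 at the transition state of the cyano member, 2.70 Å, is longer than C7-C8, 2.33 Å. C7-C8 at the transition state of the ethyl member, 2.30 Å, is shorter than C3-C6, 2.57 Å. Where do the two members stand along the path? The transition state is early in both members. The closed ring is where the step ends. The reaction energy in electronic energy between the separate, relaxed molecules of the two sides at ωB97M-V/def2-TZVP//B3LYP-D3(BJ)/def2-SVP in the gas phase for the ethyl member, -76.7 kcal/mol, is higher than that for the cyano member, -78.1 kcal/mol. We add one further pair of barriers to the board. The barrier in electronic energy above the separated molecules at B3LYP-D3(BJ)/def2-SVP in the gas phase for the ethyl member, 1.2 kcal/mol, is higher than that for the cyano member, -3.2 kcal/mol.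

Does the barrier go along with the C3-C6 distance in this pair?

In this pair the lower barrier in electronic energy above the separated molecules at ωB97M-V/def2-TZVP//B3LYP-D3(BJ)/def2-SVP in the gas phase goes with the longer C3-C6 distance at the transition state.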